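The bonds to account for in `C[C:1]#[CH:3].CC[S:7][OH:9]>>CC[S@@:7](/[CH:3]=[CH:1]/C)=[O:9]` are three: C1-H9 forms, C3-S7 forms and O9-H9 breaks. The hydrogen H9 leaves O9 and ends on C1, the alkyne carbon that carries the methyl group, while the terminal carbon C3 ends on S7, the sulfur that carries the ethyl group. C1-C3, drawn triple on the left, is drawn double on the right. Sulfur and oxygen stay joined, and the link between them is drawn single in the reactant and double in the product. The step drawn here, read from left to right, is a syn addition of a sulfenic acid to an alkyne over five centres, giving the vinyl sulfoxide.

One saddle point connects the two ends of this step, and the discussion here concerns the energy of that structure. What number belongs to its barrier? From which starting point is that number counted, and how far apart do the possible starting points lie? How far does the number move when the same structures are taken to other levels?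

What follows is electronic energy at ωB97M-V/def2-TZVP on geometries from B3LYP-D3(BJ)/def2-SVP in the gas phase, with each barrier counted from the separated molecules, wherever nothing else is named. The molecules `C#CC` and `CCSO`, apart from each other, supply the starting point of this convention. On that count the saddle point carries a barrier of 17.1 kcal/mol at ωB97M-V/def2-TZVP//B3LYP-D3(BJ)/def2-SVP in the gas phase, in electronic energy, above the separated molecules.

The two partners also form a complex, the minimum at the reactant end of the path, and this minimum offers a starting point of its own. The same saddle point then carries a barrier of 22.8 kcal/mol at ωB97M-V/def2-TZVP//B3LYP-D3(BJ)/def2-SVP in the gas phase, in electronic energy, above the complex of the two partners. The distance between the two starting points has a figure of its own at the level of the geometries: counted from the complex of the two partners the barrier in electronic energy at B3LYP-D3(BJ)/def2-SVP in the gas phase is 7.9 kcal/mol higher than counted from the separated molecules. The depth of the complex is no sharp number here: in a double-zeta basis close partners borrow each other's basis functions, and that lowers both the complex and the transition state by a few kcal/mol against the separated molecules.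

Now the level of theory, with the geometries left untouched. One set of structures, the saddle point and the minima on both sides as optimised at B3LYP-D3(BJ)/def2-SVP, gives a barrier in electronic energy above the separated molecules in the gas phase of 11.5 kcal/mol at B3LYP-D3(BJ)/def2-SVP, 16.4 kcal/mol at B3LYP/6-31G(d), 16.8 kcal/mol at M06-2X/6-31G(d), 19.9 kcal/mol at ωB97X-D/6-311+G(d,p) and 17.1 kcal/mol at ωB97M-V/def2-TZVP. Each of these values can be set beside the one from the level of the geometries. For the first pair, in electronic energy in the gas phase, the change from B3LYP-D3(BJ)/def2-SVP to B3LYP/6-31G(d)//B3LYP-D3(BJ)/def2-SVP raises the barrier, counted from the separated molecules, by 4.9 kcal/mol. In the same comparison, in electronic energy in the gas phase, the change from B3LYP-D3(BJ)/def2-SVP to M06-2X/6-31G(d)//B3LYP-D3(BJ)/def2-SVP raises the barrier, counted from the separated molecules, by 5.3 kcal/mol. The same reference serves for the third pair: in electronic energy in the gas phase, the change from B3LYP-D3(BJ)/def2-SVP to ωB97X-D/6-311+G(d,p)//B3LYP-D3(BJ)/def2-SVP raises the barrier, counted from the separated molecules, by 8.4 kcal/mol.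

Beyond the saddle point, the path leads to the vinyl sulfoxide `C/C=C/[S@@](=O)CC`. The step has a reaction energy of -16.9 kcal/mol at B3LYP-D3(BJ)/def2-SVP in the gas phase, in electronic energy, between the minima at the two ends of the path. The path shows a reaction energy of -24.0 kcal/mol at ωB97M-V/def2-TZVP//B3LYP-D3(BJ)/def2-SVP in the gas phase, in electronic energy, between the minima at the two ends of the path.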